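In `CC(C)/[CH:3]=[S+:5]/[O-:7].CN(C)C(=O)[C:6]#[CH:1]>>CC(C)[C@H:3]1[S:5][O:7][C:6](C(=O)N(C)C)=[CH:1]1`, the bonds to be made are C3-C1 and O7-C6, and no bond between two reacting atoms is broken outright. The step drawn here, read from left to right, is a 1,3-dipolar cycloaddition of a sulfine (a thiocarbonyl oxide) to an alkyne.

The left side holds two molecules. The sulfine offers a chain of three reacting atoms, C3, S5 and O7: C3 is doubly bonded to S5, and S5 is singly bonded to O7. As drawn, S5 carries a formal positive charge and O7 a formal negative charge. C3 bears one hydrogen and an isopropyl group, attached through its branching carbon, which carries two methyl groups. S5 bears no group beyond C3 and O7, and O7 is bonded to S5 alone.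

The alkyne offers two reacting atoms, C1 and C6, joined by a triple bond. C1 is the terminal carbon and bears one hydrogen. C6 bears the dimethylamide group, attached through its carbonyl carbon, and the amide nitrogen carries two methyl groups.

The right side holds one molecule. C3-C1 forms between the carbon that bears the isopropyl group and the terminal carbon of the alkyne. O7-C6 forms between the oxygen of the sulfine and the carbon that bears the dimethylamide group. C3-S5 drops to a single bond, and C1-C6 drops to a double bond. S5-O7 is drawn as a single bond on both sides of the reaction. The product is drawn with no formal charges.

The product is a five-membered ring of one sulfur, one oxygen and three carbons, linked in the sequence C3, S5, O7, C6, C1 and back to C3. C3 still bears its hydrogen and its isopropyl group and is drawn as a stereocentre. C1 still bears its hydrogen, and C6 still bears the dimethylamide group, so the double bond of the ring carries that group at one end and a hydrogen at the other. At the saddle point the reacting atoms C3, S5, O7, C6 and C1 form a ring of five atoms.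

How far a bond has come means the share that it has made of its change in Wiberg bond order between the path's two ends; energies are electronic, at B3LYP-D3(BJ)/def2-SVP, in the gas phase, counted from the complex of the two partners. 20.1 kcal/mol up to the saddle point, -54.3 kcal/mol from end to end of the path. The saddle point in numbers: C3-C1 2.09 Å (bond order 0.41) and O7-C6 2.36 Å (bond order 0.22). On the mean the two forming bonds have come 30% of their way at the saddle point; the 405 steps of its class computed alike show a median of 30%, eight of ten between 28% and 31%: this step lies at that median. These steps split at their median reaction energy, -57.5 kcal/mol: the more downhill half has its saddle points at a median of 29%, the other half at 30%: within a point of each other: in this class the two halves do not part; this step is of the less downhill half. Its class beside two others computed alike, in the order of their median reaction energies; each gives that median and the median of how far the bonds have come at the saddle points: this step's own class, 405 steps: -57.5 kcal/mol, 30%; 657 steps of the kind a 1,3-dipolar cycloaddition of a diazo compound to an alkene: -23.3 kcal/mol, 34%; 152 steps of the kind a [1,5]-sigmatropic shift of a silyl group around a cyclopentadiene ring: +1.4 kcal/mol, 51%. In this step's class the bonds have come within 2 points of the class's median in eight of ten or more of the steps: so much to allow for on a next step of the class. The def2-SVP basis is too small for the bonds of oxidised sulfur. On the same geometries the more reliable ωB97M-V/def2-TZVP gives this step a barrier of 26.7 kcal/mol and a reaction energy of -45.6 kcal/mol. At ωB97M-V/def2-TZVP the median reaction energy for this step's class would be about -50 kcal/mol in place of -57.5 kcal/mol. At ωB97M-V/def2-TZVP the median reaction energy for the 1,3-dipolar cycloaddition of a diazo compound to an alkene would be about -31 kcal/mol in place of -23.3 kcal/mol.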